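`Clc1ccc([NH2+:9][BH3-:8])cc1.C1CC1[N:1]=[CH2:5]`

Start with what you can read off the drawing, and look at the groups on the reacting atoms. On the left stands an arylamine with a chlorine para to the nitrogen. N9 bears that ring, B8 and two hydrogens, H9 among them. N9 carries a formal plus charge and B8 a formal minus charge, and H8 is one of the three hydrogens on B8. The partner has a cyclopropyl ring on N1, and N1 is double-bonded to C5, a methylene end. Here is the step as drawn: `Clc1ccc([NH2+:9][BH3-:8])cc1.C1CC1[N:1]=[CH2:5]>>Clc1ccc([NH:9][BH2:8])cc1.C1CC1[NH:1][CH3:5]`.

As drawn, from left to right, this step is a transfer of two hydrogens from an amine borane to an imine.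

Which bonds have to change? Compare the two sides. The H9-N9 bond breaks and the H9-N1 bond forms. The B8-H8 bond breaks and the H8-C5 bond forms. C5-N1 drops to a single bond.

What barrier would you guess from the structures alone? The forecaster pictured both hydrogens moving together in a well-organised cycle. It thought the aryl ring and its chloro group should make the proton on N9 more available. It assumed that the cyclopropyl group on N1 would push against this. And the energy of the whole step? The forecaster expected the step to run downhill because the charge separation on the left should be relieved. It also reasoned that a new boron-nitrogen pi interaction and conjugation with the aryl ring would stabilise the product.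

Now turn to the calculation. Unless something else is named, barriers are counted from the separated molecules and given in electronic energy, in the gas phase, at ωB97M-V/def2-TZVP//B3LYP-D3(BJ)/def2-SVP. For this saddle point the calculation gives a barrier of 10.2 kcal/mol in electronic energy above the separated molecules at ωB97M-V/def2-TZVP//B3LYP-D3(BJ)/def2-SVP in the gas phase. The blind forecast of 22.0 kcal/mol for the barrier in electronic energy above the separated molecules at ωB97M-V/def2-TZVP//B3LYP-D3(BJ)/def2-SVP in the gas phase was 11.8 kcal/mol too high.

Is that the only number you could quote? Walk up the ladder of energies with me. The opening rung is a barrier of 8.3 kcal/mol in electronic energy with zero-point energy above the separated molecules at ωB97M-V/def2-TZVP//B3LYP-D3(BJ)/def2-SVP in the gas phase. Next you meet a barrier of 7.8 kcal/mol in enthalpy above the separated molecules at ωB97M-V/def2-TZVP//B3LYP-D3(BJ)/def2-SVP in the gas phase. The following rung is a barrier of 21.3 kcal/mol in free energy (harmonic, 1 atm) above the separated molecules at ωB97M-V/def2-TZVP//B3LYP-D3(BJ)/def2-SVP in the gas phase.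

What do you do with the soft vibrations? The treatment of low modes after Grimme gives each vibration an entropy between that of a harmonic oscillator and that of a free rotor, the softer the vibration the closer to the rotor, while zero-point energy and enthalpy stay harmonic. That treatment yields a barrier of 22.1 kcal/mol in free energy (low modes after Grimme, 1 atm) above the separated molecules at ωB97M-V/def2-TZVP//B3LYP-D3(BJ)/def2-SVP in the gas phase. Change the standard state and you read a barrier of 19.4 kcal/mol in free energy (harmonic, 1 M) above the separated molecules at ωB97M-V/def2-TZVP//B3LYP-D3(BJ)/def2-SVP in the gas phase. The top rung is a barrier of 20.2 kcal/mol in free energy (low modes after Grimme, 1 M) above the separated molecules at ωB97M-V/def2-TZVP//B3LYP-D3(BJ)/def2-SVP in the gas phase.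

Now keep the geometries and change the method. With the saddle point and the minima on both sides kept as optimised at B3LYP-D3(BJ)/def2-SVP, the barrier in electronic energy above the separated molecules in the gas phase comes to 2.1 kcal/mol at B3LYP-D3(BJ)/def2-SVP, 9.4 kcal/mol at M06-2X/def2-TZVP, 4.1 kcal/mol at PBE0-D3(BJ)/def2-TZVP, 8.6 kcal/mol at ωB97X-D/def2-TZVP and 10.2 kcal/mol at ωB97M-V/def2-TZVP. Take the geometry's own level as your reference. Then from B3LYP-D3(BJ)/def2-SVP to M06-2X/def2-TZVP//B3LYP-D3(BJ)/def2-SVP the barrier, counted from the separated molecules, rises by 7.3 kcal/mol; both barriers are in electronic energy in the gas phase. Next, from B3LYP-D3(BJ)/def2-SVP to ωB97X-D/def2-TZVP//B3LYP-D3(BJ)/def2-SVP the barrier, counted from the separated molecules, rises by 6.5 kcal/mol; both barriers are in electronic energy in the gas phase. Finally, from B3LYP-D3(BJ)/def2-SVP to PBE0-D3(BJ)/def2-TZVP//B3LYP-D3(BJ)/def2-SVP the barrier, counted from the separated molecules, rises by 2.0 kcal/mol; both barriers are in electronic energy in the gas phase.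

And what of a surrounding medium? Going from the gas phase to a conductor-like polarizable continuum model of toluene at B3LYP-D3(BJ)/def2-SVP, in electronic energy, raises the barrier, counted from the separated molecules, by 4.2 kcal/mol, and going from the gas phase to the SMD (solvation model based on density) continuum model of toluene at B3LYP-D3(BJ)/def2-SVP, in electronic energy, raises the barrier, counted from the separated molecules, by 4.1 kcal/mol. Going from the gas phase to a conductor-like polarizable continuum model of acetonitrile at B3LYP-D3(BJ)/def2-SVP, in electronic energy, raises the barrier, counted from the separated molecules, by 7.5 kcal/mol, and going from the gas phase to the SMD (solvation model based on density) continuum model of acetonitrile at B3LYP-D3(BJ)/def2-SVP, in electronic energy, raises the barrier, counted from the separated molecules, by 7.9 kcal/mol.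

Where does the step lead? The path has a reaction energy that comes to -27.3 kcal/mol in electronic energy between the minima at the two ends of the path at ωB97M-V/def2-TZVP//B3LYP-D3(BJ)/def2-SVP in the gas phase. It also has a reaction energy that comes to -26.6 kcal/mol in electronic energy between the minima at the two ends of the path at B3LYP-D3(BJ)/def2-SVP in the gas phase. The step has a reaction energy that comes to -33.5 kcal/mol in electronic energy between the separate, relaxed molecules of the two sides at ωB97M-V/def2-TZVP//B3LYP-D3(BJ)/def2-SVP in the gas phase. The blind forecast of -15.0 kcal/mol for the reaction energy in electronic energy between the separate, relaxed molecules of the two sides at ωB97M-V/def2-TZVP//B3LYP-D3(BJ)/def2-SVP in the gas phase was 18.5 kcal/mol too high.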